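`C[Si](C)(C)C[Se:1]C.FC(F)(F)[C:8](=[O:9])[O:2][OH:6]`

Which bonds change in this reaction of a selenide with a peracid, and in what sequence?

Se1-O6 and H6-O9 are the bonds to make, and O6-H6 and O6-O2 are the bonds to break, in the labelled reaction `C[Si](C)(C)C[Se:1]C.FC(F)(F)[C:8](=[O:9])[O:2][OH:6]>>C[Si](C)(C)C[Se@:1](C)=[O:6].FC(F)(F)[C:8]([OH:9])=[O:2]`. Let us go slowly and read only what the structures show. Se1 carries a methyl group and a methylene group, that methylene carries the trimethylsilyl group, and the drawn selenoxide keeps both groups on Se1. In the peracid, O6 carries H6 and is joined to O2, and O2 is bonded to C8, which also carries O9 and the trifluoromethyl group. In the drawing, O6 leaves O2 for Se1, and H6 leaves O6 for O9. As drawn, O2-C8 gains double-bond character and C8-O9 drops to a single bond. The selenium side is written as the selenoxide `C[Se@](=O)C[Si](C)(C)C`, and the peracid side as the carboxylic acid `O=C(O)C(F)(F)F`.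

The step drawn here, read from left to right, is an oxidation of a selenide to the selenoxide by a peracid.

That leaves the path itself, which we take from the reactant end. One note on the energies to come: unless something else is named, an energy here is an electronic energy at B3LYP-D3(BJ)/def2-SVP in the gas phase and a barrier is counted from the complex of the two partners. For the bonds, by bond order is meant the Wiberg bond order in the IAO basis.

Where does the transition state lie? The transition state lies at 6% of the stretch of the path in which the bonds change. Now look at Se1-O6 and O6-O2, and at H6 between O6 and O9. At 6% of the stretch of the path in which the bonds change, the electronic energy at B3LYP-D3(BJ)/def2-SVP in the gas phase is 4.7 kcal/mol above the complex of the two partners, with Se1-O6 at 2.57 Å (bond order 0.23), H6-O9 at 1.94 Å (0.06), O6-H6 at 0.98 Å (0.79), O6-O2 at 1.61 Å (0.73). The climb comes out as a 4.7 kcal/mol barrier above the complex of the two partners, in electronic energy at B3LYP-D3(BJ)/def2-SVP in the gas phase. Beside it stands a 9.0 kcal/mol barrier above the complex of the two partners, in electronic energy at ωB97M-V/def2-TZVP//B3LYP-D3(BJ)/def2-SVP in the gas phase.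

How far have the four changing bonds come at the transition state? The four forming and breaking bonds have made 9% of their change in bond order at the transition state, on average: by that measure (under 40% early, over 60% late) it is early; where it lies on the way, in per cent of the stretch, is another measure. Which has come further there, O6-O2 or O6-H6? At the transition state, O6-H6 is less advanced than O6-O2. And O6-O2 against H6-O9? At the transition state, O6-O2 is further along than H6-O9. And Se1-O6 against O6-H6? At the transition state, O6-H6 is less advanced than Se1-O6.

Do the bonds change together or one after the other? Along the path O6-O2 changes before O6-H6, and along the path H6-O9 lags behind Se1-O6. For H6, passing from O6 to O9, along the path H6-O9 and O6-H6 change together. Along the path the bonds change in one stage.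

Now keep your eye on H6, between O6 and O9. At 99% of the stretch of the path in which the bonds change, the electronic energy at B3LYP-D3(BJ)/def2-SVP in the gas phase is 25.5 kcal/mol below the complex of the two partners, with Se1-O6 at 1.73 Å (bond order 1.02), H6-O9 at 1.23 Å (0.48), O6-H6 at 1.30 Å (0.38), O6-O2 at 2.52 Å (0.01). The point at 99% of that stretch is not the path's end: its energy stands 24.3 kcal/mol above the minimum at the product end of the path. The step as a whole comes out with a -49.8 kcal/mol reaction energy between the minima at the two ends of the path, in electronic energy at B3LYP-D3(BJ)/def2-SVP in the gas phase.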